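Start with what sits on the reacting atoms in `COCC(=O)[N:1]=[S@@:3](C)[CH2:5][C:4](C)=[CH2:2]>>COCC(=O)[N:1]([CH2:2][C:4](C)=[CH2:5])[S:3]C`: N1 carries a methoxyacetyl group, S3 a methyl group, and C4, the carbon between C2 and C5, another methyl group. As drawn, from left to right, this step is a [2,3] rearrangement of an allyl sulfilimine to an N-allyl sulfenamide. In the reactant `[CH2:2]=[C:4](C)[CH2:5][S@:3](C)=[N:1]C(=O)COC`, S3 is a stereocentre as drawn, joined to N1 by a double bond and to the methylene carbon C5 by a single bond. C5 links S3 to C4, and C4 is double-bonded to the terminal methylene carbon C2. No formal charge is drawn on any atom. In the product `[CH2:5]=[C:4](C)[CH2:2][N:1]([S:3]C)C(=O)COC`, N1 has three neighbours: the carbonyl carbon, S3 and C2. S3 has two neighbours here and is no stereocentre. C2 is now a methylene carbon between N1 and C4, and C5 is the terminal methylene carbon on C4. The C2-N1 bond is new on the product side, and the C5-S3 bond is gone. C4-C5 rises to a double bond, and C2-C4 drops to a single bond. The nitrogen-sulfur link, drawn double in the reactant, is drawn single in the product. One set of geometries, optimised at B3LYP-D3(BJ)/def2-SVP, serves both levels; a reaction energy is the difference between the reactant and the product, each at its lowest located minimum; the energies are electronic, in the gas phase. The reaction energy of this step is -28.7 kcal/mol at B3LYP-D3(BJ)/def2-SVP, -21.4 kcal/mol at ωB97M-V/def2-TZVP, a shift of +7.3 kcal/mol. Among the 70 steps counted for this class, the same change of level shifts the reaction energy by +6.8 kcal/mol in the median, by +5.8 kcal/mol to +8.2 kcal/mol in eight of ten; this step is among those counted and lies inside that span. Given a further step of the class, the class's rule gives that step's reaction energy at ωB97M-V/def2-TZVP as the one at B3LYP-D3(BJ)/def2-SVP plus 6.8 kcal/mol; 1.4 kcal/mol is the margin, as far as that span reaches from the median; the margin tells how well the one level can stand in for the other in this class, not how accurate either is. Worked on this step, -28.7 kcal/mol plus 6.8 kcal/mol makes -21.9 kcal/mol; at ωB97M-V/def2-TZVP the calculation gives -21.4 kcal/mol; the difference, 0.5 kcal/mol, is inside the margin; if the 6.8 kcal/mol is left out, the gap comes to 7.3 kcal/mol.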